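Two drawings to keep side by side: `C/[CH:1]=[CH:2]/N.[H]/N=[CH:5]/[NH2:4]>>[H]/N=[CH:5]/[CH:1](C)[CH:2](N)[NH2:4]` is the first reaction and `C[CH:10]=O.N[CH:12]=[O:9]>>C[C:10](=O)[O:9][CH2:12]N` is the second reaction. Which has the higher barrier, the splitting of formamidine across the double bond of the aminopropene or the joining of acetaldehyde and formamide into an ester, and how wide is the gap between them in electronic energy and in free energy?

Going through the first reaction atom by atom. The alkene carries a methyl group on C1 and an amino group on C2, with the double bond between C1 and C2. Formamidine is built around one carbon, C5, which has a hydrogen of its own, a double bond to an imine nitrogen bearing a hydrogen, and a single bond to the amino nitrogen N4.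

Now reading across the arrow. C1-C5 forms, C2-N4 forms and N4-C5 breaks, so the amino nitrogen N4 walks over from C5 to C2, and C5 ends up on C1. C2-C1 drops to a single bond. The imine nitrogen stays on C5, still doubly bonded, with its hydrogen in place. At the end there is a new carbon-carbon bond, C1 is a branch point bearing the methyl group, C5 and C2, and C2 carries two amino groups where it had one. Hydrogens in this drawing sit on the methyl group, on the amino groups, on the imine nitrogen and on C1, C2 and C5, and each one stays on the atom that held it.

Acetaldehyde and formamide next, the second reaction. Acetaldehyde has a methyl group, an oxygen and H10 on C10. Formamide has an amino group and a hydrogen on C12, with the oxygen O9 doubly bonded to C12. Across the arrow, C10-O9 forms, H10-C12 forms and C10-H10 breaks, and C12-O9 drops to a single bond. H10 moves from C10 over to C12, and O9 ends up as the bridge between C10 and C12. C10 keeps its methyl group and its own oxygen, now as part of an ester group. C12 carries the amino group, the former H10 and the hydrogen it started with. New at the end are the ester link through O9 and a carbon with two hydrogens beside an amino group. The hydrogens on the methyl group and on the amino group stay where they are.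

Laid next to each other, the drawings share a shape. In each, a pair of bonds forms, one bond breaks and a double bond ends as a single bond. At the saddle point the reacting atoms form a ring of four atoms in each case. With the aminopropene that ring runs through C1, C2, N4 and C5. With acetaldehyde it runs through C10, O9, C12 and H10.

The atoms themselves are another matter. The double bond that ends as a single bond joins carbon to carbon in the aminopropene and carbon to oxygen in formamide. The bond that breaks is a carbon-nitrogen bond in formamidine and a carbon-hydrogen bond in acetaldehyde. What changes partners is an amino nitrogen in the former and a hydrogen in the latter. One product holds an imine and a pair of amino groups on one carbon, the other an ester group and a single amino group. On how this pair was put together, one or more of the bonds that form or break in the second reaction end at a hydrogen atom, in the first reaction none does; both start from two molecules and end as one; the two are paired because their electronic barriers lie within 5.0 kcal/mol, their heavy atoms within three, they share no molecule and are not of one class.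

The level is ωB97M-V/def2-TZVP on geometries from B3LYP-D3(BJ)/def2-SVP in the gas phase throughout; each barrier is counted from the separated molecules. Zero-point and thermal terms come from a frequency calculation at B3LYP-D3(BJ)/def2-SVP, at 298.15 K.

From electronic energy to free energy, the first reaction's barrier in kcal/mol reads 51.9 (electronic energy), 53.3 (zero-point energy added), 52.0 (enthalpy), 65.8 (free energy, harmonic, 1 atm), 64.0 (free energy, low modes after Grimme, 1 M). The barrier of the second reaction, kind by kind, in kcal/mol: 50.7 (electronic energy), 50.9 (with zero-point energy), 49.8 (enthalpy), 63.0 (free energy, harmonic, 1 atm), 61.2 (free energy, low modes after Grimme, 1 M).

At 298.15 K a move of the standard state from 1 atm to 1 M takes 1.9 kcal/mol (RT ln 24.46) off both free-energy barriers: two molecules become one saddle point in each reaction. What is left of the last step once the standard state is set aside, +0.1 in the first reaction and +0.1 kcal/mol in the second, is the low modes' treatment after Grimme.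

The first reaction's barrier is the higher in both: by 1.2 kcal/mol in electronic energy and by 2.8 kcal/mol in free energy (low modes after Grimme, 1 M), a gap wider by 1.6 kcal/mol. Zero-point energy changes the first reaction's barrier less the second's by +1.2, the step to enthalpy by -0.2, the step to free energy by +0.6 and the last step by 0.0 kcal/mol; a plus raises the first reaction's barrier against the second's. No other step moves the gap as far as zero-point energy does; in 57 of every 100 pairs of this kind (a hydrogen at the changing bonds in one reaction alone; both from two molecules to one) chosen as this one is, computed alike, in which one step leads at all, the same step leads. Adding zero-point energy moves the second reaction's barrier by +0.2 and the first reaction's by +1.4 kcal/mol: the second reaction's step is the lower.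

C10-H10 sits on the aldehyde carbon of acetaldehyde in the second reaction as drawn, beside the methyl group, and it is the bond that breaks there. The drawings show eleven bonds to hydrogen at the start of the first reaction and seven at the start of the second. The first reaction has eleven modes above 2,500 cm-1 in the two separate molecules and eleven at the saddle point; the second has seven and six; in both the first count equals the number of bonds to hydrogen atoms; C10-H10, the one bond to hydrogen that breaks in the second reaction, stands beside one such mode that is missing at its saddle point; the first reaction has no bond to hydrogen that breaks and keeps every such mode. Of the two zero-point steps the modes above 2,500 cm-1 give -0.8 in the first reaction and -3.8 kcal/mol in the second, the lower in the second reaction; all other modes together give +2.2 in the first and +4.0 kcal/mol in the second. What the modes above 2,500 cm-1 take in the second reaction, all other modes together about give back. The zero-point step is the lower where a hydrogen is among the atoms whose bonds form or break, as in 67 of 100 pairs of this kind; here every pair of the kind is counted, whichever step leads, and only the two zero-point steps are compared.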